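`F/[CH:5]=[CH:2]/[CH:6]=[CH2:7].COC(=O)[C:8](Br)=[CH2:4]`

Start with the drawings. The diene `[CH2:7]=[CH:6]/[CH:2]=[CH:5]/F` carries one fluorine on C5, at one end of its chain of four carbons, and C7 at the other end is a bare methylene. Its partner has the double bond C8-C4: C4 is a bare methylene end, and C8 bears the ester group and one halogen. That halogen is the one change, bromine in `[CH2:4]=[C:8](Br)C(=O)OC` and fluorine in `[CH2:4]=[C:8](F)C(=O)OC`. It stands directly on C8, an atom that takes on a new bond. Two bonds must form, C7-C8 and C5-C4, and the drawn product has a six-membered ring.

The forecaster reasoned that the halogen would act through the electronic state of the C8-C4 double bond. The forecaster thought fluorine would donate its lone pairs into that bond and work against the ester. Bromine was expected to donate less and to stabilise negative character developing on the dienophile carbons. The forecaster concluded that the bromo dienophile should be the better electron acceptor. Fluorine should tolerate a pyramidal C8 comfortably, and bromine should be somewhat larger near the forming C7-C8 bond. The forecaster expected the bromo member to have the lower barrier, by a margin that these two effects would trim.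

Energies are given in electronic energy at ωB97M-V/def2-TZVP//B3LYP-D3(BJ)/def2-SVP in the gas phase, unless something else is named, and a barrier is counted from the separated molecules. The blind forecast that the bromo member would have the lower barrier holds: the barrier in electronic energy above the separated molecules at ωB97M-V/def2-TZVP//B3LYP-D3(BJ)/def2-SVP in the gas phase for the fluoro member, 18.8 kcal/mol, is higher than that for the bromo member, 17.0 kcal/mol. As for the size of the gap, the blind forecast of 1.5 kcal/mol for the gap by which the bromo member would lie below the other, both barriers taken in electronic energy above the separated molecules at ωB97M-V/def2-TZVP//B3LYP-D3(BJ)/def2-SVP in the gas phase, came out 0.3 kcal/mol too small, which counts as a hit. Note for later: the barrier in electronic energy above the separated molecules at ωB97M-V/def2-TZVP//B3LYP-D3(BJ)/def2-SVP in the gas phase of the bromo member lies 1.8 kcal/mol below that of the fluoro member.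

Now each transition state, one forming bond at a time. Bond orders are Wiberg bond orders in the IAO basis, at B3LYP-D3(BJ)/def2-SVP. The halogen stands on C8, and the bond to ask about next is C7-C8; then comes C5-C4, which closes at the bare methylene end. How far has each of them come? The two members are about the same in the mean share of their change in bond order that the two forming bonds have made, the share of its change in bond order that C7-C8 has made and the share of its change in bond order that C5-C4 has made, all at the transition state. The transition state is early in both members. At the transition state of the bromo member, C5-C4 is further along than C7-C8. On how evenly the two forming bonds change, the calculation has a synchronicity of 0.72 at the transition state of the bromo member, next to a synchronicity of 0.77 at the transition state of the fluoro member.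

The step ends at the ring compounds `COC(=O)[C@@]1(Br)CC=C[C@@H](F)C1` and `COC(=O)[C@@]1(F)CC=C[C@@H](F)C1`. Between the two sides of the step, the reaction energy in electronic energy between the separate, relaxed molecules of the two sides at ωB97M-V/def2-TZVP//B3LYP-D3(BJ)/def2-SVP in the gas phase for the fluoro member, -50.1 kcal/mol, and that for the bromo member, -50.1 kcal/mol, are about the same. One last look at the barriers: the barrier in electronic energy above the separated molecules at B3LYP-D3(BJ)/def2-SVP in the gas phase for the bromo member, 10.0 kcal/mol, is lower than that for the fluoro member, 11.7 kcal/mol.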